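Which bonds change in the step `CC(=O)N(C)[C@@H:5]1[CH2:9][C@H:6]2[CH:8]=[CH:1][C@@H:7]1[CH:10]=[CH:2]2>>CC(=O)N(C)[CH:5]=[CH2:9].[cH:6]1[cH:8][cH:1][cH:7][cH:10][cH:2]1`, and what sits at its reacting atoms? The step drawn here, read from left to right, is a retro-Diels-Alder loss of an alkene from a bicyclooctadiene to an arene. C5 carries one hydrogen and the nitrogen of an amide, and that nitrogen bears a methyl group and an acetyl group. Next to C5 stands C9, a methylene carbon with no substituent. C6 and C7 are the bridgeheads of the bicyclic reactant, each with one hydrogen. Three bridges join them: C8 and C1 with a double bond between them, C10 and C2 with a second double bond, and the saturated pair C9 and C5, with C9 on C6 and C5 on C7. Two bonds break, C6-C9 and C7-C5, and this pair leaves as the alkene. C5-C9 rises to a double bond, which puts the amide nitrogen on a vinyl group with C9 as its methylene end. The six carbons C6, C8, C1, C7, C10 and C2 remain as the ring of benzene, each with one hydrogen. A solvent model enters by single points alone, on the geometries optimised in the gas phase; as its zero a barrier has the reactant at its lowest located minimum; every barrier here is an electronic energy at B3LYP-D3(BJ)/def2-SVP. This step has a barrier of 25.6 kcal/mol in the gas phase and one of 25.5 kcal/mol in a conductor-like polarizable continuum model of toluene; that makes a shift of -0.1 kcal/mol. Taking the 158 counted steps of the class together, the shift of the barrier has -0.4 kcal/mol as its median and -0.6 kcal/mol to -0.1 kcal/mol as the span of eight in ten; this step, itself counted, lies at the upper edge of that span. Where a further step of this class comes in, the estimate of the barrier in the conductor-like model of toluene is the value in the gas phase less 0.4 kcal/mol, plus or minus 0.3 kcal/mol, the span's greatest distance from the median; the margin tells how well the one medium's barrier can stand in for the other's, nothing on the continuum model's accuracy; more than half of the median shift is margin here (0.3 kcal/mol of 0.4 kcal/mol): the direction carries to a further step, the size much less so. With this step's own numbers the rule reads 25.6 kcal/mol less 0.4 kcal/mol, or 25.2 kcal/mol, beside 25.5 kcal/mol computed in the conductor-like model of toluene, so that 0.3 kcal/mol lies between the two, inside the margin; with nothing taken off the gap would be 0.1 kcal/mol: on this step the rule does worse than leaving the barrier as it is. On the same geometries the more reliable ωB97M-V/def2-TZVP gives this step a gas-phase barrier of 32.9 kcal/mol.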